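Which groups sit on the atoms that react? The step as drawn is `C/[N+:1]([O-:5])=[CH:7]/c1ccccc1Cl.N#CC[C:3]#[CH:2]>>C[N:1]1[O:5][CH:2]=[C:3](CC#N)[C@@H:7]1c1ccccc1Cl`. In the chlorinated reactant, N1 carries a methyl group and the oxygen O5, and it stands in a double bond to C7. N1 has a formal positive charge and O5 a formal negative one. C7 holds one hydrogen and a phenyl ring with a chlorine on the ring carbon next to the point of attachment. In the other reactant, C2 is the terminal carbon of the triple bond and holds one hydrogen, while C3 holds a methylene group that leads on to the cyano group.

Which bonds must change? Two bonds form, C7-C3 and O5-C2, and they link the two reactants at both ends. C7-N1 drops to a single bond. C3-C2 is drawn triple on the left and double on the right. The product holds a ring of five atoms, N1, O5, C2, C3 and C7, with the methyl group on N1, the methylene group and its cyano group on C3, and the chlorinated phenyl ring on C7. As drawn, from left to right, this step is a 1,3-dipolar cycloaddition of a nitrone to an alkyne.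

Where does the saddle point come from? The saddle point and the minima on both sides were optimised at B3LYP-D3(BJ)/def2-SVP in gas phase, and each other level here is a single point on those geometries. At the saddle point the reacting atoms form a ring of five atoms.

How high is the barrier at each level, and how far does the number differ from level to level? What follows is electronic energy at B3LYP-D3(BJ)/def2-SVP in the gas phase, with each barrier counted from the separated molecules, wherever nothing else is named.

What does a change of basis set alone do, with the same functional kept? From B3LYP-D3(BJ)/def2-SVP to B3LYP-D3(BJ)/6-31G(d)//B3LYP-D3(BJ)/def2-SVP the barrier, counted from the separated molecules, moves by 0.2 kcal/mol: the two values count as about the same; both barriers are in electronic energy in the gas phase.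

What happens when that basis set stays and another functional takes over? From B3LYP-D3(BJ)/def2-SVP to M06-2X/6-31G(d)//B3LYP-D3(BJ)/def2-SVP the barrier, counted from the separated molecules, rises by 2.0 kcal/mol; both barriers are in electronic energy in the gas phase.

And with a third functional on the basis set of the optimisation? From B3LYP-D3(BJ)/def2-SVP to ωB97X-D/def2-SVP//B3LYP-D3(BJ)/def2-SVP the barrier, counted from the separated molecules, rises by 2.6 kcal/mol; both barriers are in electronic energy in the gas phase.

With the shifts told, what are the barriers themselves? The calculation assigns the optimised saddle point a 7.5 kcal/mol barrier above the separated molecules, in electronic energy at B3LYP-D3(BJ)/def2-SVP in the gas phase. The first single point gives a 7.3 kcal/mol barrier above the separated molecules, in electronic energy at B3LYP-D3(BJ)/6-31G(d)//B3LYP-D3(BJ)/def2-SVP in the gas phase. The second single point has a 9.5 kcal/mol barrier above the separated molecules, in electronic energy at M06-2X/6-31G(d)//B3LYP-D3(BJ)/def2-SVP in the gas phase. The third single point brings a 10.1 kcal/mol barrier above the separated molecules, in electronic energy at ωB97X-D/def2-SVP//B3LYP-D3(BJ)/def2-SVP in the gas phase.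

What separates the two sides of the drawn reaction? For the whole step the calculation yields a -48.7 kcal/mol reaction energy between the separate, relaxed molecules of the two sides, in electronic energy at B3LYP-D3(BJ)/def2-SVP in the gas phase. The first single point gives a -49.7 kcal/mol reaction energy between the separate, relaxed molecules of the two sides, in electronic energy at B3LYP-D3(BJ)/6-31G(d)//B3LYP-D3(BJ)/def2-SVP in the gas phase. The second single point has a -54.3 kcal/mol reaction energy between the separate, relaxed molecules of the two sides, in electronic energy at M06-2X/6-31G(d)//B3LYP-D3(BJ)/def2-SVP in the gas phase. The third single point brings a -54.9 kcal/mol reaction energy between the separate, relaxed molecules of the two sides, in electronic energy at ωB97X-D/def2-SVP//B3LYP-D3(BJ)/def2-SVP in the gas phase. Outside that comparison, ωB97M-V/def2-TZVP, which benchmarks usually find more accurate, gives this step a barrier of 12.3 kcal/mol and a reaction energy of -50.3 kcal/mol on the same geometries.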